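`C[C:2]#[N+:8][S-:3].C[CH:5]=[O:6]`

Which bonds have to be made and broken here: C2-C5, S3-O6, anything else? Read it off the reaction as drawn: `C[C:2]#[N+:8][S-:3].C[CH:5]=[O:6]>>C[C:2]1=[N:8][S:3][O:6][C@H:5]1C`. The step drawn here, read from left to right, is a 1,3-dipolar cycloaddition of a nitrile sulfide to a carbonyl group. This way round is one of two ways in which these two partners could add; calculation alone does not settle which way such partners take in an experiment.

What do you have on the left? One molecule is the nitrile sulfide: a methyl group on C2, a triple bond between C2 and N8, the formal positive charge on N8, and a terminal S3 with the formal negative charge. Its partner is acetaldehyde, whose C5 bears a methyl group and a hydrogen and is double-bonded to O6. And on the right? The product is one neutral five-membered ring. What is new in it? C2-C5 forms, and S3-O6 forms. Does anything break outright? No: C2-N8 drops to a double bond, and C5-O6 drops to a single bond. What sits at C5 now? Four different groups: O6, C2, a methyl group and a hydrogen, and the drawing fixes one of the two mirror-image forms.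

A reaction energy is the difference between the separate, relaxed molecules of the two sides; both levels are run on one set of geometries, from B3LYP-D3(BJ)/def2-SVP; the energies are electronic, in the gas phase. This step's reaction energy reads -14.5 kcal/mol at B3LYP-D3(BJ)/def2-SVP and -24.9 kcal/mol at ωB97M-V/def2-TZVP: a shift of -10.4 kcal/mol. Among the 63 steps counted for this class, shifts run from -10.0 kcal/mol to -6.9 kcal/mol in eight cases of ten, with a median of -8.3 kcal/mol; this step, not one of those counted, lies under that span. For a further step of this class, take 8.3 kcal/mol off the value at B3LYP-D3(BJ)/def2-SVP, and the result estimates that step's reaction energy at ωB97M-V/def2-TZVP; 1.7 kcal/mol is the margin, as far as that span reaches from the median; it is the shift's spread that the margin measures: how near either level comes to the true value is another matter. For this step the rule yields -14.5 kcal/mol less 8.3 kcal/mol, that is -22.8 kcal/mol; the value computed at ωB97M-V/def2-TZVP is -24.9 kcal/mol; the two values lie 2.1 kcal/mol apart, outside the margin.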